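Start with what sits on the atoms that have to react. In `c1ccc([N+:2](=[CH2:1])[O-:3])cc1` the carbon C1 is a bare methylene end, double-bonded to N2. N2 carries a phenyl ring and the oxygen O3, with a formal positive charge on N2 and a formal negative charge on O3. In `C[C:6]#[C:8]c1ccco1` the triple bond runs between C6, which bears a methyl group, and C8, which bears a furan ring.

The two ends of the first partner, C1 and O3, must each join one end of the triple bond, so a five-membered ring closes. The alkyne can lie across in two ways. Path 1 is `c1ccc([N+:2](=[CH2:1])[O-:3])cc1.C[C:6]#[C:8]c1ccco1>>C[C:6]1=[C:8](c2ccco2)[O:3][N:2](c2ccccc2)[CH2:1]1`. Here C1-C6 forms and O3-C8 forms, and the product `CC1=C(c2ccco2)ON(c2ccccc2)C1` has the furan ring on the ring carbon that carries oxygen. Path 2 is `c1ccc([N+:2](=[CH2:1])[O-:3])cc1.C[C:6]#[C:8]c1ccco1>>C[C:6]1=[C:8](c2ccco2)[CH2:1][N:2](c2ccccc2)[O:3]1`. Here C1-C8 forms and O3-C6 forms, and the product `C[C:6]1=[C:8](c2ccco2)[CH2:1][N:2](c2ccccc2)[O:3]1` has the methyl group on the ring carbon that carries oxygen. On both paths C1-N2 drops to a single bond, and the triple bond ends up as a double bond in the ring.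

The forecaster reasoned that the furan ring would polarize the triple bond. It reasoned that C6 would be the carbon most ready to bond to an electrophilic partner such as C1. It thought that any positive charge building up at C8 on path 1 would be spread into the furan ring. On path 2 that deficiency would have to sit on C6 with only a methyl group to help. The forecaster expected that path 1 would have the lower barrier, and it guessed a size for the gap.

Unless something else is named, an energy here is an electronic energy at ωB97M-V/def2-TZVP on geometries from B3LYP-D3(BJ)/def2-SVP in the gas phase and a barrier is counted from the separated molecules. For the two barriers, the blind forecast that path 1 would have the lower barrier does not hold: the barrier in electronic energy above the separated molecules at ωB97M-V/def2-TZVP//B3LYP-D3(BJ)/def2-SVP in the gas phase on path 1, 11.6 kcal/mol, is higher than that on path 2, 8.3 kcal/mol. The blind forecast of 2.0 kcal/mol for the gap by which path 1 would lie below the other, both barriers taken in electronic energy above the separated molecules at ωB97M-V/def2-TZVP//B3LYP-D3(BJ)/def2-SVP in the gas phase, came out 5.3 kcal/mol too large.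

How far have the new bonds come at each saddle point? The bond orders are of Wiberg's kind, in the IAO basis and the charges are IAO charges, at B3LYP-D3(BJ)/def2-SVP. At each transition state the reacting atoms form a ring of five atoms. Path 1 reaches its transition state with lengths of 2.15 Å for C1-C6 and 2.33 Å for O3-C8 at the transition state of path 1. Path 2 shows lengths of 2.24 Å for C1-C8 and 2.17 Å for O3-C6 at the transition state of path 2, and at the transition state of path 2, C1-C8 and O3-C6 are about equally far along. The transition state is early in both paths.

With both saddle points in view, path 2 is favoured over path 1, of the paths computed. In numbers, the barrier in electronic energy above the separated molecules at ωB97M-V/def2-TZVP//B3LYP-D3(BJ)/def2-SVP in the gas phase of path 1 lies 3.3 kcal/mol above that of path 2.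

Now the charges on the reacting atoms. The two paths are about the same in the charge on C1 and the charge on O3, all at the transition state. The two alkyne carbons are the atoms to compare next. On path 1 the calculation has C6 with a charge of -0.05 e at the transition state of path 1 and C8 with a charge of -0.04 e. Path 2 carries C8 with a charge of -0.13 e at the transition state of path 2 and C6 with a charge of 0.04 e.

The two products can be set side by side as well. The reaction energy in electronic energy between the separate, relaxed molecules of the two sides at ωB97M-V/def2-TZVP//B3LYP-D3(BJ)/def2-SVP in the gas phase on path 1, -52.1 kcal/mol, is higher than that on path 2, -56.2 kcal/mol.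

One further pair of barriers closes the comparison. The barrier in electronic energy above the separated molecules at B3LYP-D3(BJ)/def2-SVP in the gas phase on path 1, 5.6 kcal/mol, is higher than that on path 2, 3.3 kcal/mol.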